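Exam question: for the step `c1ccc([C:5]#[N+:4][S-:7])cc1.CCO[C:9]#[CH:2]>>CCO[c:9]1[c:5](-c2ccccc2)[n:4][s:7][cH:2]1`, how high is the barrier and what does the transition state look like?

The forecaster saw the structures, the bonds that change, the level and the medium, and it saw no number of the calculation. The step drawn here, read from left to right, is a 1,3-dipolar cycloaddition of a nitrile sulfide to an alkyne. Partner A is `[S-:7][N+:4]#[C:5]c1ccccc1`, which bears N4, C5 and S7, and partner B is `[CH:2]#[C:9]OCC`, which bears C2 and C9. In partner A the chain runs from the phenyl ring through C5 to N4 and on to S7, with a positive formal charge on N4 and a negative one on S7. In partner B, C9 bears the ethoxy group and is triply bonded to C2, the terminal carbon with its hydrogen. Two bonds form, C5-C9 and S7-C2, and the phenyl group stays on C5 and the ethoxy group on C9. The drawn product is a five-membered ring of three carbons, a nitrogen and a sulfur.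

To the forecaster, partner A should be a reactive dipole with a shallow minimum. It expected the ethoxy group to make partner B a good supplier of electrons, with C2 rich in electrons and C9 poor in them. The forecaster reasoned, mistakenly, that pairing C9 with C5 and C2 with the soft sulfur would be a sensible charge match, though in a nitrile sulfide the sulfur is the nucleophilic end and the carbon the electrophilic one, so this pairs like with like. It concluded that the barrier should be modest. The forecaster thought that sulfur forms long bonds, and it expected S7-C2 to stay stretched at the saddle point. It expected C5-C9 to be the shorter of the two. The forecaster pictured both bonds still distant from their final lengths at the saddle point. It concluded that the transition state should be central.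

What follows is electronic energy at ωB97M-V/def2-TZVP on geometries from B3LYP-D3(BJ)/def2-SVP in the gas phase, with each barrier counted from the complex of the two partners, wherever nothing else is named. How high is the barrier, then? On the geometries optimised at B3LYP-D3(BJ)/def2-SVP, the saddle point's and those of the minima on both sides, the barrier in electronic energy above the complex of the two partners in the gas phase comes to 16.7 kcal/mol at B3LYP-D3(BJ)/def2-SVP, 21.4 kcal/mol at M06-2X/6-311+G(d,p), 16.9 kcal/mol at PBE0-D3(BJ)/def2-TZVP, 20.2 kcal/mol at ωB97X-D/def2-SVP and 19.7 kcal/mol at ωB97M-V/def2-TZVP. The blind forecast of 12.0 kcal/mol for the barrier in electronic energy above the complex of the two partners at ωB97M-V/def2-TZVP//B3LYP-D3(BJ)/def2-SVP in the gas phase lies 7.7 kcal/mol under the calculated value. Over the whole step the calculation has a -83.3 kcal/mol reaction energy at ωB97M-V/def2-TZVP//B3LYP-D3(BJ)/def2-SVP in the gas phase, in electronic energy, between the minima at the two ends of the path.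

The saddle point has a single imaginary frequency of 384i cm-1, and along the path the bonds change in one stage. How long are the two forming bonds there? The carbon-carbon contact stands at a C5-C9 distance of 2.30 Å at the transition state. The forecast of 2.25 Å for C5-C9 is 0.05 Å shorter than the calculated value and counts as a hit. On the sulfur side the optimised structure has an S7-C2 distance of 2.74 Å. The forecast of 2.45 Å for S7-C2 is 0.29 Å shorter than the calculated value. The finished ring has a C5-C9 distance of 1.46 Å at the product end of the path and an S7-C2 distance of 1.72 Å.

How does the motion across the saddle point divide between the two bonds? C5-C9 makes up 78% of the stretching of the two forming bonds in the imaginary mode, and S7-C2 makes up 22% of the stretching of the two forming bonds in the imaginary mode.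

What happens to the charge on the way up? The bond orders are of Wiberg's kind, in the IAO basis and the charges are IAO charges, at B3LYP-D3(BJ)/def2-SVP. Partner A has given up 0.06 e of charge at the transition state, and partner B has taken up 0.06 e of charge at the transition state. The forecaster's expectation that partner B would supply electrons does not hold for this net transfer. The sulfur atom of partner A carries -0.10 e on S7 at the reactant end of the path and then 0.05 e on S7 at the transition state.

How far have the bonds come at the saddle point? The bond order of C5-C9 at the transition state, 0.23, and that of S7-C2, 0.23, are about the same. Beside these stand a C5-N4 bond order of 2.15 at the transition state and a C9-C2 bond order of 2.49. C5-C9 has covered 19% of the way to its product bond order, and S7-C2 has covered 20% of the way to its product bond order. At the transition state, S7-C2 and C5-C9 are about equally far along. The two forming bonds show a synchronicity of 0.99 at the transition state. The two forming bonds have made 20% of their change in bond order on average at the transition state. The blind forecast that the transition state would be central does not hold: the saddle point is early.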